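`CO[C:8]1=[CH:7][CH:4]=[CH:5][C@@H:9]1[SiH3:1]`

How does the group on C8 alter the barrier and the transition state of the shift of the silyl group from C9 to C8 around a cyclopentadiene ring? In both reactants, `CO[C:8]1=[CH:7][CH:4]=[CH:5][C@@H:9]1[SiH3:1]` and `Fc1c(F)c(F)c([C:8]2=[CH:7][CH:4]=[CH:5][C@@H:9]2[SiH3:1])c(F)c1F`, the silyl group sits on the saturated ring carbon C9, and C9 is bonded to C5 and to C8. C8 carries the group that varies: methoxy in one member, pentafluorophenyl in the other. That group therefore stands directly on an atom that gains a bond. In the same step Si1-C8 forms, Si1-C9 breaks, C9-C5 rises to a double bond, C7-C4 rises to a double bond, C8-C7 drops to a single bond and C4-C5 drops to a single bond.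

The forecaster pictured a transition state with a partly cationic silicon above a ring of cyclopentadienyl anion character. The forecaster reasoned that the pentafluorophenyl group would withdraw electrons and stabilise that anion-like ring. It expected the methoxy group to donate into the diene, to stabilise the reactant as an enol ether and to repel the negative charge building at C8. The forecaster concluded that the pentafluorophenyl member would have the lower barrier, and it guessed a definite size for the gap between the two.

Barriers are counted from the reactant at its lowest located minimum; unless something else is named they are given in electronic energy, in the gas phase, at ωB97M-V/def2-TZVP//B3LYP-D3(BJ)/def2-SVP. On the order of the two barriers: the blind forecast that the pentafluorophenyl member would have the lower barrier holds: the barrier in electronic energy above the reactant at its lowest located minimum at ωB97M-V/def2-TZVP//B3LYP-D3(BJ)/def2-SVP in the gas phase for the methoxy member, 19.3 kcal/mol, is higher than that for the pentafluorophenyl member, 15.4 kcal/mol. The blind forecast of 3.0 kcal/mol for the gap by which the pentafluorophenyl member would lie below the other, both barriers taken in electronic energy above the reactant at its lowest located minimum at ωB97M-V/def2-TZVP//B3LYP-D3(BJ)/def2-SVP in the gas phase, came out 0.9 kcal/mol too small, which counts as a hit. Going from the methoxy group to the pentafluorophenyl group on C8, the barrier in electronic energy above the reactant at its lowest located minimum at ωB97M-V/def2-TZVP//B3LYP-D3(BJ)/def2-SVP in the gas phase of the pentafluorophenyl member lies 3.9 kcal/mol below that of the methoxy member.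

The next place to look is the transition state of each member. The varied group stands on C8, the atom that receives the silicon. The bonds to ask about are Si1-C8 and then Si1-C9. In the optimised structure with the methoxy group on C8, Si1-C8 at the transition state of the methoxy member, 2.13 Å, is shorter than Si1-C9, 2.24 Å. With the pentafluorophenyl group on C8, Si1-C9 at the transition state of the pentafluorophenyl member, 2.23 Å, is longer than Si1-C8, 2.15 Å.

Progress along a bond is read from its bond order, and bond orders are Wiberg bond orders in the IAO basis, at B3LYP-D3(BJ)/def2-SVP. Si1-C9 and Si1-C8 are about equally far along at the transition state of the pentafluorophenyl member. Set side by side, the two members are about the same in the Si1-C8 distance, the Si1-C9 distance, the mean share of their change in bond order that the two forming and breaking bonds have made and the synchronicity, all at the transition state.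

The step ends at the isomers that carry the silyl group and the varied group together on C8, `COC1([SiH3])C=CC=C1` and `Fc1c(F)c(F)c(C2([SiH3])C=CC=C2)c(F)c1F`. For these two ends of the path, the reaction energy in electronic energy between the separate, relaxed molecules of the two sides at ωB97M-V/def2-TZVP//B3LYP-D3(BJ)/def2-SVP in the gas phase for the pentafluorophenyl member, 6.9 kcal/mol, is lower than that for the methoxy member, 14.1 kcal/mol. Finally, from the energies of the geometry optimisation itself, the barrier in electronic energy above the reactant at its lowest located minimum at B3LYP-D3(BJ)/def2-SVP in the gas phase for the pentafluorophenyl member, 17.7 kcal/mol, is lower than that for the methoxy member, 20.9 kcal/mol.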